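The 2-furyl member: `C1CC12[CH:8]=[CH:1][CH:4]=[CH:9]2.C[C:3](c1ccco1)=[S:5]>>C[C@:3]1(c2ccco2)[C@@H:8]2C3(CC3)[C@@H:9]([CH:4]=[CH:1]2)[S:5]1`

The phenyl member: `C1CC12[CH:8]=[CH:1][CH:4]=[CH:9]2.C[C:3](c1ccccc1)=[S:5]>>C[C@@:3]1(c2ccccc2)[C@H:8]2C3(CC3)[C@H:9]([CH:4]=[CH:1]2)[S:5]1`

The two reactions shown share their class: either one, taken from left to right as drawn, is a hetero-Diels-Alder reaction of a diene with a thiocarbonyl compound.

Note to self, common to both members: the left-hand side holds the same diene, a five-membered carbon ring with double bonds C8-C1 and C4-C9. Its remaining ring carbon, between C8 and C9, is also a corner of a three-membered ring. The partner is a thioketone with the double bond C3-S5 and a methyl group on C3. The right-hand side of each reaction is a single bicyclic molecule.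

Bonds, told once for both: C8-C3 and C9-S5 are new on the right. Those two close a six-membered ring of C3, C8, C1, C4, C9 and S5, and the carbon shared with the three-membered ring bridges C8 and C9. C8-C1, C4-C9 and C3-S5 each drop to a single bond. C1-C4 rises to a double bond.

The one changed group stands on C3: a 2-furyl group in the 2-furyl member, a phenyl group in the phenyl member. The 2-furyl group is a five-membered ring with one oxygen, joined through the carbon beside that oxygen; the phenyl group is a six-membered carbon ring. On the left it sits directly on the thiocarbonyl carbon C3, an atom whose bonds change, next to S5. On the right it sits on that same atom, now a ring carbon bonded to C8, S5 and the methyl group.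

Only the medium changes; the reaction energies stay electronic and at B3LYP-D3(BJ)/def2-SVP; the structures of reactants and products were optimised once, in the gas phase, and both media use them; a difference of 1.0 kcal/mol or less is too close to call; above that, the lower reaction energy is the more negative or less positive one; right-hand side less left-hand side, taken between the separate, relaxed molecules of the two sides: that is either member's reaction energy.

Taken in the gas phase, the reaction energy is -16.3 kcal/mol in the 2-furyl member's case and -18.1 kcal/mol in the phenyl member's; the two differ by 1.8 kcal/mol, with the phenyl member the lower.

The 2-furyl member has a reaction energy of -15.0 kcal/mol in a conductor-like polarizable continuum model of toluene, the phenyl member one of -17.1 kcal/mol: the phenyl member is lower in reaction energy by 2.1 kcal/mol.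

On paper, the phenyl member's reaction forwards and the 2-furyl member's backwards add up to an exchange, whose energy is the phenyl member's reaction energy less the 2-furyl member's.

The shifts from the gas phase to the conductor-like model of toluene are +1.3 kcal/mol (the 2-furyl member) and +1.0 kcal/mol (the phenyl member); the difference was -1.8 kcal/mol and becomes -2.1 kcal/mol: a change of 0.3 kcal/mol.

The count for this class covers 32 pairs built from 54 reactions: the median sizes are 0.8 kcal/mol for the shift of a reaction energy and 0.1 kcal/mol for the change of a difference; in eight pairs out of ten the change stays at 0.3 kcal/mol or less; 26 pairs can be ranked in the gas phase, and in the conductor-like model of toluene the ranking is unchanged in 26, reversed in none and lost, as too close, in none; the pairs counted for the class include this pair.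

For one more pair from the class, the difference in the conductor-like model of toluene can be put equal to the one in the gas phase, a rule that is off by 0.3 kcal/mol or less eight times out of ten; the lower member stays the lower in 26 of 26 pairs that can be ranked; for a single reaction energy the median shift is 0.8 kcal/mol: at least twice a difference's 0.1 kcal/mol; the accuracy of the continuum model is not what these counts test.

This pair: a change of 0.3 kcal/mol in the difference, within the 0.3 kcal/mol that covers eight pairs in ten; in the gas phase as in the conductor-like model of toluene, the lower reaction energy belongs to the phenyl member.

How often such an estimate holds was counted on some computed cases of the class; for further cases it may hold less often.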